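In the alkyne of `CC[C:4]#[CH:7].C[B:6](C)[Cl:3]>>CC/[C:4](=[CH:7]/[Cl:3])[B:6](C)C`, an ethyl group sits on C4 and a single hydrogen on C7, and two methyl groups sit on B6 next to Cl3. The step drawn here, read from left to right, is a haloboration of an alkyne, boron and the halogen adding to one side over four centres. Partner A is `[CH:7]#[C:4]CC`, which bears C4 and C7, and partner B is `C[B:6](C)[Cl:3]`, which bears Cl3 and B6. Comparing the two sides of the drawing gives the bond changes. Two bonds form, C4-B6 and C7-Cl3, and one breaks, B6-Cl3. C4-C7 is drawn triple on the left and double on the right. The chlorine atom thus passes from boron to C7, and the two methyl groups stay on B6. The bond orders are of Wiberg's kind, in the IAO basis and the charges are IAO charges, at B3LYP-D3(BJ)/def2-SVP.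

Several questions stand open. How far has each of the three bonds come at the saddle point? Which partner gives electrons to the other? What does it cost to bend each partner into shape? Where does the step end?

The optimised saddle point shows C4-B6 at 1.73 Å and C7-Cl3 at 2.39 Å and B6-Cl3 at 2.02 Å at the transition state. The path begins with B6-Cl3 measuring 1.79 Å at the reactant end of the path and closes with C4-B6 measuring 1.58 Å at the product end of the path and C7-Cl3 measuring 1.76 Å. Which motion carries the structure over the saddle point? The structure has a single imaginary frequency of 295i cm-1, and of the stretching of the three forming and breaking bonds in the imaginary mode, C7-Cl3 makes up 56%. Bond orders give the progress of each bond. C4-B6 has made 63% of its change in bond order at the transition state, and C7-Cl3 has made 28% of its change in bond order. For the bond that breaks, B6-Cl3 has made 40% of its change in bond order. C4-B6 is further along than C7-Cl3 at the transition state, and C4-B6 is further along than B6-Cl3 at the transition state. How does the transfer of the chlorine atom run? Along the path C7-Cl3 and B6-Cl3 change together. Where between reactant and product does the saddle point lie? The three forming and breaking bonds have made 44% of their change in bond order on average at the transition state, and the transition state is central. As for the course of the step, the path has a single stage.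

Now the electrons. Partner A has given up 0.26 e of charge at the transition state, and partner B has taken up 0.26 e of charge at the transition state. The frontier orbitals of the separate partners come next: the gap from the HOMO of partner A to the LUMO of partner B at B3LYP-D3(BJ)/def2-SVP, 6.6 eV, is smaller than the gap from the HOMO of partner B to the LUMO of partner A at B3LYP-D3(BJ)/def2-SVP, 8.9 eV.

The energy is the remaining matter. Unless something else is named, barriers are counted from the separated molecules and given in electronic energy with zero-point energy, in the gas phase, at ωB97M-V/def2-TZVP//B3LYP-D3(BJ)/def2-SVP. How high is the barrier? In the calculation the climb comes out as a 20.7 kcal/mol barrier above the separated molecules, in electronic energy with zero-point energy at ωB97M-V/def2-TZVP//B3LYP-D3(BJ)/def2-SVP in the gas phase. Now the cost of bending each partner into shape. The electronic distortion energy of partner B at B3LYP-D3(BJ)/def2-SVP in the gas phase, 27.3 kcal/mol, is larger than that of partner A, 14.9 kcal/mol. The balance with the contact between the bent partners is this: the 14.9 kcal/mol of electronic energy to distort partner A, the 27.3 kcal/mol of electronic energy to distort partner B and the electronic interaction energy of -25.7 kcal/mol between them add up to the barrier of 16.5 kcal/mol in electronic energy above the separated molecules at B3LYP-D3(BJ)/def2-SVP in the gas phase. The product side of the drawing comes with a reaction energy that comes to -5.9 kcal/mol between the separate, relaxed molecules of the two sides, in electronic energy with zero-point energy at ωB97M-V/def2-TZVP//B3LYP-D3(BJ)/def2-SVP in the gas phase.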